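`[BH3-:8][NH3+:7].CC(C)[CH:6]=[O:1]>>[BH2:8][NH2:7].CC(C)[CH2:6][OH:1]`

`[BH3-:8][NH3+:7].[CH2:6]=[O:1]>>[BH2:8][NH2:7].[CH3:6][OH:1]`

The two reactions shown share their class: either one, taken from left to right as drawn, is a transfer of two hydrogens from an amine borane to a carbonyl group.

One group separates the two reactions: the isopropyl member carries an isopropyl group on C6 where the hydrogen member carries a hydrogen atom. The left-hand side of each reaction holds two molecules: the amine borane, with H8 on B8 and H7 on N7, and an aldehyde, with C6 doubly bonded to O1. The right-hand side holds a molecule of B8 and N7 that has given up H8 and H7, and an alcohol. The bonds H8-C6 and H7-O1 are new on that side; B8-H8 and H7-N7 are gone. C6-O1 drops to a single bond. The varied group stands on C6 on both sides, directly on an atom whose bonds change and next to O1.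

Lower means further towards the negative; at 1.0 kcal/mol or less apart, two reaction energies are too close to call; the same structures, those optimised at B3LYP-D3(BJ)/def2-SVP, are used at both levels; either member's reaction energy is a difference between the separate, relaxed molecules of the two sides: right-hand side less left-hand side; only the level changes; the reaction energies stay electronic and in the gas phase.

The isopropyl member's reaction energy at B3LYP/def2-SVP amounts to -21.3 kcal/mol, the hydrogen member's to -27.1 kcal/mol; the hydrogen member's reaction energy is the lower of the two, by 5.8 kcal/mol.

At B3LYP-D3(BJ)/def2-SVP the isopropyl member shows a reaction energy of -21.4 kcal/mol, the hydrogen member one of -26.6 kcal/mol; the two differ by 5.2 kcal/mol, with the hydrogen member the lower.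

Subtracting the isopropyl member's reaction energy from the hydrogen member's gives the energy of a formal exchange: the hydrogen member's reaction forwards, the isopropyl member's backwards.

The step from B3LYP/def2-SVP to B3LYP-D3(BJ)/def2-SVP changes the reaction energy of the isopropyl member by -0.1 kcal/mol and that of the hydrogen member by +0.5 kcal/mol; that takes the difference from -5.8 kcal/mol to -5.2 kcal/mol: a change of 0.6 kcal/mol.

For 271 pairs from 249 reactions of the class, a reaction energy shifts by 0.5 kcal/mol in the median, a difference by 0.3 kcal/mol (sizes only); eight in ten differences change by 0.6 kcal/mol at most; a lower member can be named at B3LYP/def2-SVP in 202 pairs: at B3LYP-D3(BJ)/def2-SVP the same member is lower in 187, the other in none, and the call is too close in 15; this pair was itself counted.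

Given a further pair from this class, estimate the difference at B3LYP-D3(BJ)/def2-SVP by the one at B3LYP/def2-SVP; eight times out of ten the two lie within 0.6 kcal/mol; in 187 of the 202 ranked pairs the lower member stays the same; one reaction energy alone shifts by 0.5 kcal/mol in the median, more than the 0.3 kcal/mol of a difference but short of double; whether either level is right in itself, these counts do not say.

For this pair the rule is off by 0.6 kcal/mol, a miss within the 0.6 kcal/mol that covers eight pairs in ten; the hydrogen member stays the lower member, at B3LYP/def2-SVP and at B3LYP-D3(BJ)/def2-SVP.

How often such an estimate holds was counted on some computed cases of the class; for further cases it may hold less often.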